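Which bonds change in `C[C:4]([CH3:10])=[CH:9][N-:5][N+:2]#[C:7]c1ccc(C#N)cc1>>C[C:4](=[CH2:10])/[CH:9]=[N:5]\[N:2]=[CH:7]\c1ccc(C#N)cc1`, and how high is the barrier?

Let's take it patiently. H10-C7 has to be made and H10-C10 has to be broken, with H10 leaving the methyl carbon C10 and ending up on C7. The step drawn here, read from left to right, is a [1,6] shift of hydrogen from a methyl group, cis to the dipole on the far carbon of the vinyl group, to the nitrile carbon of an N-vinyl nitrile imine, giving an azine. This shift is one of two rival steps of this nitrile imine, and this calculation does not show it to beat the other, ring closure to a 4H-pyrazole.

Now read along the chain of the reactant. C4 carries two methyl groups, and one of them is C10, which holds H10 among its three hydrogens. C4 is also double-bonded to C9. C9 bears one hydrogen and is joined to N5, the atom with the formal negative charge. N5 is bonded to N2, the atom with the formal positive charge, and N2 is triply bonded to C7. In the reactant C7 has no hydrogen, and its one substituent is a benzene ring with a cyano group para to it.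

Then look at the product. C10 is a methylene end with two hydrogens, and C10-C4 rises to a double bond. C4-C9 drops to a single bond, and C9-N5 rises to a double bond. N2-C7 is drawn triple on the left and double on the right. C7 bears the former H10 beside the benzene ring, and the product carries no formal charges.

Every barrier is taken from the reactant at its lowest located minimum; nothing was optimised in a solvent model: the gas-phase geometries are kept, and the energy in such a model is computed on them as they are; every barrier here is an electronic energy at B3LYP-D3(BJ)/def2-SVP. For this step the calculation gives a barrier of 26.1 kcal/mol in the gas phase and of 25.6 kcal/mol in a conductor-like polarizable continuum model of acetonitrile: a change of -0.5 kcal/mol. Across the 99 steps counted in this class, this change of medium moves the barrier by -0.7 kcal/mol in the median; -1.1 kcal/mol to -0.3 kcal/mol covers eight of ten steps; this step is one of the counted; it lies within that span. As for a further step of this class, the estimate of the barrier in the conductor-like model of acetonitrile is the value in the gas phase less 0.7 kcal/mol, plus or minus 0.4 kcal/mol, the farthest that the span runs from its median; the margin takes up the spread of the shift: how near a continuum model comes to a real solvent is another matter; the margin of this class is larger than half of its median shift (0.4 kcal/mol against 0.7 kcal/mol): in eight of ten counted steps the barrier shifts the same way, by -1.1 kcal/mol at one end and -0.3 kcal/mol at the other, so the class gives the direction and not the size. Carried out on this step, the rule gives 26.1 kcal/mol less 0.7 kcal/mol, that is 25.4 kcal/mol, and the calculation in the conductor-like model of acetonitrile has 25.6 kcal/mol; the gap, 0.2 kcal/mol, lies inside the margin; without the 0.7 kcal/mol of the rule the gap is 0.5 kcal/mol.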